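In `C=C/[C:9](COC)=[CH:5]\[CH:6]=[CH:8]/[CH3:7]>>C=C[C@H:9](COC)/[CH:5]=[CH:6]\[CH:8]=[CH2:7]`, C9 carries a vinyl group and a methoxymethyl group, and a double bond joins it to C5. C7, at the far end of the chain, is a methyl carbon attached to C8, and H7 is one of its hydrogens. On the right-hand side the former H7 sits on C9 and C7 is a methylene end. So the H7-C7 bond breaks and the H7-C9 bond forms, from one end of the chain to the other. Between those two carbons the drawing changes as well: C7-C8 rises to a double bond, C8-C6 drops to a single bond, C6-C5 rises to a double bond and C5-C9 drops to a single bond. The vinyl and methoxymethyl groups stay on C9 on both sides of the arrow. The step drawn here, read from left to right, is a [1,5]-sigmatropic hydrogen shift.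

What does it cost to carry H7 across? The drawings leave that open. The saddle point and the minima on both sides were optimised at B3LYP-D3(BJ)/def2-SVP in the gas phase, and the other two levels, B3LYP/def2-SVP and M06-2X/def2-TZVP, are single points on those structures. How high is the barrier at each of the three levels, what reaction energy goes with it, and by how much does each barrier differ from the one at the level of the geometry?

Energies are given in electronic energy at B3LYP-D3(BJ)/def2-SVP in the gas phase and a barrier is counted from the reactant at its lowest located minimum, unless something else is named. In the calculation, moving H7 from C7 to C9 costs a 41.2 kcal/mol barrier at B3LYP-D3(BJ)/def2-SVP in the gas phase, in electronic energy, above the reactant at its lowest located minimum. The first single point comes out with a 44.5 kcal/mol barrier at B3LYP/def2-SVP//B3LYP-D3(BJ)/def2-SVP in the gas phase, in electronic energy, above the reactant at its lowest located minimum. For the second single point, the step has a 43.1 kcal/mol barrier at M06-2X/def2-TZVP//B3LYP-D3(BJ)/def2-SVP in the gas phase, in electronic energy, above the reactant at its lowest located minimum.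

Now the product against the reactant, in the same order of levels. The step carries a 9.2 kcal/mol reaction energy at B3LYP-D3(BJ)/def2-SVP in the gas phase, in electronic energy, between the reactant and the product, each at its lowest located minimum. The first single point has an 8.5 kcal/mol reaction energy at B3LYP/def2-SVP//B3LYP-D3(BJ)/def2-SVP in the gas phase, in electronic energy, between the reactant and the product, each at its lowest located minimum. The second has a 7.2 kcal/mol reaction energy at M06-2X/def2-TZVP//B3LYP-D3(BJ)/def2-SVP in the gas phase, in electronic energy, between the reactant and the product, each at its lowest located minimum.

Last come the shifts against the level of the geometry, again in that order. At B3LYP-D3(BJ)/def2-SVP, in electronic energy, the D3(BJ) dispersion term lowers the barrier, counted from the reactant at its lowest located minimum, by 3.3 kcal/mol. For the other single point, in electronic energy in the gas phase, the change from B3LYP-D3(BJ)/def2-SVP to M06-2X/def2-TZVP//B3LYP-D3(BJ)/def2-SVP raises the barrier, counted from the reactant at its lowest located minimum, by 1.9 kcal/mol.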